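Let us start with what is on the board. The reactant is `CN1C[C@H]1C#N`, drawn with labels as `C[N:9]1[C@H](C#N)[CH2:8]1`. It is a three-membered ring made of one nitrogen and two carbons. The nitrogen N9 carries a methyl group. One ring carbon carries the cyano group and a hydrogen. The other ring carbon is C8, a methylene, and H8 is one of its two hydrogens. C8 and N9 are direct neighbours in the ring, and the cyano-bearing carbon is bonded to both of them.

Now the product, `C[NH+:9]1[C@H](C#N)[CH-:8]1`. The former H8 sits on N9, which is drawn with a positive formal charge and four bonds. C8 keeps one hydrogen and is drawn with a negative formal charge. The ring, the methyl group and the cyano group are drawn as they were. So we have a hydrogen passing between two adjacent ring atoms: C8-H8 breaks, and N9-H8 forms. A neutral molecule turns into one with opposite formal charges on neighbouring atoms.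

What do we want to know? How high is the saddle point for this shift, and where does the product lie against the reactant? And how does the answer depend on the level we ask? Before any value goes on the board, we fix the convention: energies are given in electronic energy at B3LYP-D3(BJ)/def2-SVP in the gas phase, unless something else is named, and a barrier is counted from the minimum at the reactant end of the path.

With the geometries from that optimisation, the calculation finds a 70.1 kcal/mol barrier in electronic energy above the minimum at the reactant end of the path at B3LYP-D3(BJ)/def2-SVP in the gas phase. For the other end of the path we write down a reaction energy of 52.5 kcal/mol in electronic energy between the minima at the two ends of the path at B3LYP-D3(BJ)/def2-SVP in the gas phase.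

We stay with the same basis set and take the dispersion term away. The single points give a 70.4 kcal/mol barrier in electronic energy above the minimum at the reactant end of the path at B3LYP/def2-SVP//B3LYP-D3(BJ)/def2-SVP in the gas phase, and beside it stands a reaction energy of 53.1 kcal/mol in electronic energy between the minima at the two ends of the path at B3LYP/def2-SVP//B3LYP-D3(BJ)/def2-SVP in the gas phase. As for the term itself, at B3LYP-D3(BJ)/def2-SVP, in electronic energy, the D3(BJ) dispersion term moves the barrier, counted from the minimum at the reactant end of the path, by 0.4 kcal/mol, which counts as about the same.

Next on our list is the level whose single points yield a 71.2 kcal/mol barrier in electronic energy above the minimum at the reactant end of the path at M06-2X/def2-TZVP//B3LYP-D3(BJ)/def2-SVP in the gas phase. The product end comes with a reaction energy of 51.3 kcal/mol in electronic energy between the minima at the two ends of the path at M06-2X/def2-TZVP//B3LYP-D3(BJ)/def2-SVP in the gas phase. Against the geometry's own level, going from B3LYP-D3(BJ)/def2-SVP to M06-2X/def2-TZVP//B3LYP-D3(BJ)/def2-SVP, in electronic energy in the gas phase, raises the barrier, counted from the minimum at the reactant end of the path, by 1.2 kcal/mol.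

One entry remains, and for it we note a 69.1 kcal/mol barrier in electronic energy above the minimum at the reactant end of the path at ωB97M-V/def2-TZVP//B3LYP-D3(BJ)/def2-SVP in the gas phase. Its companion is a reaction energy of 50.6 kcal/mol in electronic energy between the minima at the two ends of the path at ωB97M-V/def2-TZVP//B3LYP-D3(BJ)/def2-SVP in the gas phase. For the comparison with our starting value, going from B3LYP-D3(BJ)/def2-SVP to ωB97M-V/def2-TZVP//B3LYP-D3(BJ)/def2-SVP, in electronic energy in the gas phase, moves the barrier, counted from the minimum at the reactant end of the path, by 0.9 kcal/mol, which counts as about the same.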